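The question is by which of four paths, and over what barriers, the diene `C/[CH:1]=[CH:7]\[CH:4]=[CH2:9]` and the aldehyde `Fc1cccc([CH:6]=[O:2])c1` close a ring.

Two new bonds have to form, one from each end of the diene, C1 and C9, to one atom each of the carbonyl group, C6 and O2. On every path C6-O2 drops to a single bond, C4-C7 rises to a double bond, and C9-C4 and C7-C1 drop to single bonds. What stays open is which end of the diene meets which end of the carbonyl group. One pairing forms C9-C6 and C1-O2, as drawn in `C/[CH:1]=[CH:7]\[CH:4]=[CH2:9].Fc1cccc([CH:6]=[O:2])c1>>C[C@H:1]1[CH:7]=[CH:4][CH2:9][C@@H:6](c2cccc(F)c2)[O:2]1`. It goes by the name meta, and its exo and endo paths give `C[C@H:1]1[CH:7]=[CH:4][CH2:9][C@@H:6](c2cccc(F)c2)[O:2]1` and `C[C@H:1]1[CH:7]=[CH:4][CH2:9][C@H:6](c2cccc(F)c2)[O:2]1`. The other pairing forms C1-C6 and C9-O2, as drawn in `C/[CH:1]=[CH:7]\[CH:4]=[CH2:9].Fc1cccc([CH:6]=[O:2])c1>>C[C@@H:1]1[CH:7]=[CH:4][CH2:9][O:2][C@H:6]1c1cccc(F)c1`. It goes by the name ortho, and its endo and exo paths give `C[C@@H]1C=CCO[C@H]1c1cccc(F)c1` and `C[C@H]1C=CCO[C@H]1c1cccc(F)c1`. On all four paths the reacting atoms form a ring of six atoms at the transition state. How far have the two forming bonds come on each path? How high is each barrier? What goes along with the barrier?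

By bond order is meant the Wiberg bond order in the IAO basis, at B3LYP-D3(BJ)/def2-SVP. The exo meta path has C9-C6 at 2.12 Å and C1-O2 at 2.00 Å at the transition state of the exo meta path. The two forming bonds have made 41% of their change in bond order on average, with a synchronicity of 0.93 at the transition state of the exo meta path. For the endo meta path the optimised structure has C9-C6 at 2.10 Å and C1-O2 at 1.99 Å at the transition state of the endo meta path. The two forming bonds have made 41% of their change in bond order on average, with a synchronicity of 0.95 at the transition state of the endo meta path. The ortho pairing comes next, and its endo path shows C1-C6 at 2.09 Å and C9-O2 at 1.95 Å at the transition state of the endo ortho path. The two forming bonds have made 45% of their change in bond order on average, with a synchronicity of 0.98 at the transition state of the endo ortho path. Its exo path shows C1-C6 at 2.13 Å and C9-O2 at 1.95 Å at the transition state of the exo ortho path. The two forming bonds have made 44% of their change in bond order on average, with a synchronicity of 1.00 at the transition state of the exo ortho path. As for the place along the path, the transition state is central in all four paths.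

Now the energies. Here the level is ωB97M-V/def2-TZVP//B3LYP-D3(BJ)/def2-SVP in the gas phase, energies are told in electronic energy and a barrier is measured from the separated molecules, save where something else is named. Taking the paths in turn, the calculation gives a barrier of 30.0 kcal/mol in electronic energy above the separated molecules at ωB97M-V/def2-TZVP//B3LYP-D3(BJ)/def2-SVP in the gas phase on the exo meta path. Next comes a barrier of 27.8 kcal/mol in electronic energy above the separated molecules at ωB97M-V/def2-TZVP//B3LYP-D3(BJ)/def2-SVP in the gas phase on the endo meta path. The ortho pairing then shows a barrier of 29.0 kcal/mol in electronic energy above the separated molecules at ωB97M-V/def2-TZVP//B3LYP-D3(BJ)/def2-SVP in the gas phase on the endo ortho path. Its other member has a barrier of 31.3 kcal/mol in electronic energy above the separated molecules at ωB97M-V/def2-TZVP//B3LYP-D3(BJ)/def2-SVP in the gas phase on the exo ortho path.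

What is the verdict on these four? The lowest barrier in electronic energy above the separated molecules at ωB97M-V/def2-TZVP//B3LYP-D3(BJ)/def2-SVP in the gas phase in the series is 27.8 kcal/mol, on the endo meta path. Opposite it, the highest barrier in electronic energy above the separated molecules at ωB97M-V/def2-TZVP//B3LYP-D3(BJ)/def2-SVP in the gas phase in the series is 31.3 kcal/mol, on the exo ortho path. The endo meta path is favoured over the endo ortho path, of the paths computed. In numbers, from the endo meta path to the endo ortho path the barrier in electronic energy above the separated molecules at ωB97M-V/def2-TZVP//B3LYP-D3(BJ)/def2-SVP in the gas phase goes up by 1.2 kcal/mol, from 27.8 kcal/mol to 29.0 kcal/mol.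

What do the names exo and endo mean for the barrier within one pairing? For the meta pairing, the barrier in electronic energy above the separated molecules at ωB97M-V/def2-TZVP//B3LYP-D3(BJ)/def2-SVP in the gas phase on the exo meta path, 30.0 kcal/mol, is higher than that on the endo meta path, 27.8 kcal/mol. For the ortho pairing, the barrier in electronic energy above the separated molecules at ωB97M-V/def2-TZVP//B3LYP-D3(BJ)/def2-SVP in the gas phase on the exo ortho path, 31.3 kcal/mol, is higher than that on the endo ortho path, 29.0 kcal/mol. And how do the two new bonds of the ortho pairing stand to each other? At the transition state of the endo ortho path, C1-C6 and C9-O2 are about equally far along. Likewise, at the transition state of the exo ortho path, C1-C6 and C9-O2 are about equally far along.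

The last matter is the two sides of each reaction. The ring `C[C@H]1C=CC[C@@H](c2cccc(F)c2)O1` comes with a reaction energy of -27.3 kcal/mol in electronic energy between the separate, relaxed molecules of the two sides at ωB97M-V/def2-TZVP//B3LYP-D3(BJ)/def2-SVP in the gas phase on the exo meta path. The ring `C[C@H]1C=CC[C@H](c2cccc(F)c2)O1` comes with a reaction energy of -26.3 kcal/mol in electronic energy between the separate, relaxed molecules of the two sides at ωB97M-V/def2-TZVP//B3LYP-D3(BJ)/def2-SVP in the gas phase on the endo meta path. The ring `C[C@@H]1C=CCO[C@H]1c1cccc(F)c1` comes with a reaction energy of -24.8 kcal/mol in electronic energy between the separate, relaxed molecules of the two sides at ωB97M-V/def2-TZVP//B3LYP-D3(BJ)/def2-SVP in the gas phase on the endo ortho path. The ring `C[C@H]1C=CCO[C@H]1c1cccc(F)c1` comes with a reaction energy of -24.8 kcal/mol in electronic energy between the separate, relaxed molecules of the two sides at ωB97M-V/def2-TZVP//B3LYP-D3(BJ)/def2-SVP in the gas phase on the exo ortho path. Does the reaction energy go along with the barrier here?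

Among the four paths, in most pairs that differ in both, the lower barrier in electronic energy above the separated molecules at ωB97M-V/def2-TZVP//B3LYP-D3(BJ)/def2-SVP in the gas phase goes with the lower reaction energy between the separate, relaxed molecules of the two sides, but the exo meta path has a higher barrier and a lower reaction energy than either endo path; between the two ortho paths the barrier differs though the reaction energy does not.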